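`Brc1ccc([C:11]2=[CH:2][CH2:6][CH:7]=[CH:5][CH2:4]2)cc1`

A para-bromophenyl group sits on C11 of a six-membered carbon ring, and the two methylene carbons of that ring, C4 and C6, carry the hydrogens that react. C4 is bonded directly to C11, whereas C6 is bonded to C2, the ring neighbour of C11 on the other side. The reaction as drawn is `Brc1ccc([C:11]2=[CH:2][CH2:6][CH:7]=[CH:5][CH2:4]2)cc1>>Brc1ccc(-[c:11]2[cH:2][cH:6][cH:7][cH:5][cH:4]2)cc1.[H][H]`. The step drawn here, read from left to right, is a loss of dihydrogen from a cyclohexa-1,4-diene to an arene. In the reactant the ring runs C11, C2, C6, C7, C5, C4 and back to C11. Its two double bonds are C2-C11 and C5-C7, and they stand opposite each other, with C4 and C6 between them. C2, C5 and C7 each bear one hydrogen and no other substituent. C4 bears H4 and a second hydrogen, and C6 bears H6 and a second hydrogen. The second ring, with its bromine, keeps all its bonds. C4-H4 breaks and H6-C6 breaks, and the new bond H6-H4 forms between the two departing atoms. The remaining changes lie in the carbon ring. C6-C2, C6-C7, C11-C4 and C4-C5 are drawn single in the reactant and gain double-bond character, while the order of the drawn double bonds C2-C11 and C5-C7 goes down. The product holds a new benzene ring, in which C4 and C6 each keep one hydrogen, linked through C11 to the bromophenyl ring, beside free dihydrogen. Electronic energies in the gas phase, barriers from the reactant at its lowest located minimum; both levels on geometries from B3LYP-D3(BJ)/def2-SVP. From B3LYP/def2-SVP to B3LYP-D3(BJ)/def2-SVP this step's barrier goes from 48.3 kcal/mol to 46.0 kcal/mol: by -2.3 kcal/mol. That move has a median of -2.3 kcal/mol in its class (73 steps computed alike) and runs from -2.5 kcal/mol to -1.8 kcal/mol in eight of ten: this step lies inside that span. The barrier at B3LYP/def2-SVP with the class's median added came within 0.5 kcal/mol of the barrier at B3LYP-D3(BJ)/def2-SVP in eight of ten or more of these steps: allow for as much on a next step of the class. For this step too the sum came within the allowance: 46.0 kcal/mol, 0.0 kcal/mol from its barrier at B3LYP-D3(BJ)/def2-SVP.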